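`Cl[C:7]1=[CH:5][C@H:9](c2ccccc2)[N:8]=[N:1][CH2:6]1>>Cl[C:7](/[CH:5]=[CH:9]\c1ccccc1)=[CH2:6].[N:8]#[N:1]`

`O=C[C:7]1=[CH:5][C@H:9](c2ccccc2)[N:8]=[N:1][CH2:6]1>>O=C[C:7](/[CH:5]=[CH:9]\c1ccccc1)=[CH2:6].[N:8]#[N:1]`

Read from left to right, both reactions drawn here are of one class: each is a retro-Diels-Alder loss of dinitrogen from a 3,6-dihydropyridazine to a diene.

One group changes between the two drawings: C7 carries a chlorine atom in the chloro member and a formyl group in the formyl member. Everything else is shared. Each reactant is a six-membered ring with two neighbouring nitrogen atoms and one carbon-carbon double bond. Going round the ring: C7 is double-bonded to C5, C5 is bonded to C9, C9 carries the phenyl group and is bonded to N8, N8 is double-bonded to N1, N1 is bonded to the methylene carbon C6, and C6 closes back onto C7. In both members two bonds break, C9-N8 and C6-N1, and no bond forms between atoms that were apart. Along the carbon chain, C9-C5 rises to a double bond, C7-C6 rises to a double bond and C5-C7 drops to a single bond. N1-N8 goes from a double to a triple bond. The changed group sits on neither breaking bond: C7 is next to C6, the carbon end of C6-N1, and C5 stands between C7 and C9. Products: dinitrogen from N1 and N8, plus an open-chain diene with C6 as its methylene end, the chloro or formyl group still on C7, and the phenyl group still on C9.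

Both members' barriers are counted from the reactant at its lowest located minimum; all barriers here come from one level, B3LYP-D3(BJ)/def2-SVP, in the gas phase; one set of geometries, from B3LYP-D3(BJ)/def2-SVP, serves both kinds of energy, and the harmonic frequencies come from there too; gaps of 1.0 kcal/mol or less are left uncalled; a free energy here means 298.15 K and an ideal gas at 1 atm for every molecule.

In electronic energy the calculation gives 9.5 kcal/mol for the chloro member and 7.0 kcal/mol for the formyl member; between the two lies a gap of 2.5 kcal/mol, the formyl member being the lower.

The barriers in free energy are 7.9 kcal/mol for the chloro member and 5.9 kcal/mol for the formyl member; between the two lies a gap of 2.0 kcal/mol, the formyl member being the lower.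

With the change of the kind of energy the chloro member's barrier moves by -1.6 kcal/mol and the formyl member's by -1.1 kcal/mol; with its sign, as the formyl member's barrier less the chloro member's, the gap reads -2.5 kcal/mol and then -2.0 kcal/mol: a move of 0.5 kcal/mol.

Across 315 counted pairs of 253 reactions in this class, 1.8 kcal/mol is the median size of a barrier's move and 0.4 kcal/mol that of a gap's; eight of ten gaps move by 0.7 kcal/mol or less; the order that is called in electronic energy, in 144 pairs, stands in free energy in 120, is turned round in none and is too close to call in 24; this pair is one of those counted.

When a further pair of the class is taken up, the gap in electronic energy stands for the gap in free energy, give or take 0.7 kcal/mol in eight cases of ten; against a gap's 0.4 kcal/mol, a barrier's own median move is 1.8 kcal/mol: twice as much or more; none of these numbers says how accurate the harmonic treatment is.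

With 0.5 kcal/mol, the move of this pair's gap lies within the allowance of 0.7 kcal/mol; the formyl member has the lower barrier in electronic energy and in free energy alike: the order holds.

How often such an estimate holds was counted on some computed cases of the class; for further cases it may hold less often.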